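The question is how high the barrier of the step below stands, and which number the word barrier names as the kind of energy changes.

The reactant `Cl[C@H:5]1[CH2:4][C:7](c2ccccc2)=[N:3]1` is a four-membered ring of one nitrogen and three carbons. C5 bears the chlorine and one hydrogen, and it is bonded to N3 and C4. C7 bears the phenyl group and is bonded to C4 and, by a double bond, to N3. C4 is a methylene group between them, with hydrogens as its only substituents. The step as drawn is `Cl[C@H:5]1[CH2:4][C:7](c2ccccc2)=[N:3]1>>Cl/[CH:5]=[N:3]/[C:7](c1ccccc1)=[CH2:4]`. The step drawn here, read from left to right, is a four-electron ring opening of a 1-azetine. Comparing the two sides, C4-C5 breaks. C4-C7 rises to a double bond, N3-C5 rises to a double bond, and C7-N3 drops to a single bond. The product `[CH2:4]=[C:7](/[N:3]=[CH:5]/Cl)c1ccccc1` is an open chain: the chlorine stays on C5, the phenyl group stays on C7, and C4 ends up as a terminal methylene. C5, a stereocentre in the drawn reactant, is a doubly bonded carbon in the product.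

Three things are open. How high does the saddle point stand above the reactant? What becomes of that figure on the way from bare electronic energy through zero-point energy and enthalpy to free energy, with its low modes and its standard state? And where does the product lie relative to the reactant?

What follows is electronic energy at ωB97M-V/def2-TZVP on geometries from B3LYP-D3(BJ)/def2-SVP in the gas phase wherever nothing else is named, with each barrier counted from the reactant at its lowest located minimum. The bare electronic energy is the place to start, and the calculation assigns the step a 33.4 kcal/mol barrier in electronic energy above the reactant at its lowest located minimum at ωB97M-V/def2-TZVP//B3LYP-D3(BJ)/def2-SVP in the gas phase.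

Zero-point energy is the next term, and with it the step carries a 31.6 kcal/mol barrier in electronic energy with zero-point energy above the reactant at its lowest located minimum at ωB97M-V/def2-TZVP//B3LYP-D3(BJ)/def2-SVP in the gas phase. Going from electronic energy to electronic energy with zero-point energy at B3LYP-D3(BJ)/def2-SVP in the gas phase lowers the barrier, counted from the reactant at its lowest located minimum, by 1.8 kcal/mol. Enthalpy comes next, and here the step shows a 31.6 kcal/mol barrier in enthalpy above the reactant at its lowest located minimum at ωB97M-V/def2-TZVP//B3LYP-D3(BJ)/def2-SVP in the gas phase.

Free energy is the next kind, and the computed step has a 31.8 kcal/mol barrier in free energy (harmonic, 1 atm) above the reactant at its lowest located minimum at ωB97M-V/def2-TZVP//B3LYP-D3(BJ)/def2-SVP in the gas phase. Going from electronic energy to free energy (harmonic, 1 atm) at B3LYP-D3(BJ)/def2-SVP in the gas phase lowers the barrier, counted from the reactant at its lowest located minimum, by 1.6 kcal/mol. The treatment of the low modes enters now, and the step carries a 31.6 kcal/mol barrier in free energy (low modes after Grimme, 1 atm) above the reactant at its lowest located minimum at ωB97M-V/def2-TZVP//B3LYP-D3(BJ)/def2-SVP in the gas phase.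

The standard state is the reference at which each species is taken when a free energy is quoted: a reference concentration for dissolved species, a reference pressure for gases. On the concentration scale, the step has a 31.8 kcal/mol barrier in free energy (harmonic, 1 M) above the reactant at its lowest located minimum at ωB97M-V/def2-TZVP//B3LYP-D3(BJ)/def2-SVP in the gas phase. With the low modes treated as above, the step has a 31.6 kcal/mol barrier in free energy (low modes after Grimme, 1 M) above the reactant at its lowest located minimum at ωB97M-V/def2-TZVP//B3LYP-D3(BJ)/def2-SVP in the gas phase.

The step closes with a reaction energy of -4.5 kcal/mol in electronic energy between the minima at the two ends of the path at B3LYP-D3(BJ)/def2-SVP in the gas phase. It also has a reaction energy of 0.4 kcal/mol in electronic energy between the minima at the two ends of the path at ωB97M-V/def2-TZVP//B3LYP-D3(BJ)/def2-SVP in the gas phase.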